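Notes to self: what the forecaster could see was the drawn structures, the two bonds that change, the level and the medium; it could see no number of the calculation. The reaction as drawn: `[C@H]1([C@@H]2C(C)=NN=C2OC(N)=C1C#N)c1ccc(cc1)Oc1n[c:8]([Cl:4])c(Cl)cc1Cl.c1[n-:7]ccc1>>c1c(Oc2c(cc([c:8](n2)-[n:7]2cccc2)Cl)Cl)ccc(c1)[C@H]1C(C#N)=C(N)OC2=NN=C(C)[C@H]21.[Cl-:4]`. In kind, the step is an attack of an anion at an aromatic carbon that bears a halogen. On the substrate, C8 carries Cl4 and is bonded to the nitrogen of a six-membered ring. Two further chlorines and an aryloxy oxygen sit on that ring. The pyrrolide is a five-membered ring with the formal negative charge on N7. Two bonds change: C8-N7 forms and C8-Cl4 breaks. The products are chloride and the substrate with the pyrrole ring joined to C8 through N7.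

The forecaster reasoned that C8 was activated by the ring nitrogen beside it and by the other chlorines. It thought that the pyrrolide was a weak nucleophile whose charge was spread over its ring. The forecaster pictured a transition state with both changing bonds stretched. It reasoned that a weak nucleophile would need considerable bonding to C8 before chloride could leave, so the C8-N7 contact should be short at the saddle point and the C8-Cl4 bond should be clearly lengthened. The forecaster reasoned that the anion would begin bound to polar sites of the substrate, and that part of this binding would have to be given up to reach C8. All of this went into the barrier that the forecaster expected.

Now the calculation. The energies and coordinates were computed with OrbMol v2, which is a neural network potential. For my notes, barriers start from the complex of both partners, as gas-phase free energy (low modes after Grimme, 1 atm and 298 K). The step comes out with an 8.9 kcal/mol barrier. The blind guess of 15.0 kcal/mol for the barrier lies 6.1 kcal/mol over the calculated value. For the overall step, the computation shows a reaction energy of -30.9 kcal/mol from start to end of the path, where the products remain together as one complex. One arrangement and conformer of the partners was followed, and a lower one may exist.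

Next, the saddle point itself. Bond orders (Wiberg) and charges come from GFN2-xTB. On charge, the pyrrolide has given up electron density at the transition state, and the substrate has taken up electron density at the saddle point.

Take the new bond. The product has C8-N7 of length 1.41 Å at the path's end. The optimised saddle point shows C8-N7 of length 2.01 Å in the transition state and a C8-N7 bond order of 0.40. The guess of 1.85 Å for C8-N7 is 0.16 Å shorter than the calculated value.

Now the bond to chlorine. The reactant side has C8-Cl4 at 1.73 Å at the reactant end of the path. At the transition state the calculation gives a C8-Cl4 separation of 1.77 Å at the saddle point and a C8-Cl4 bond order of 0.94. The forecast of 2.00 Å for C8-Cl4 is 0.23 Å longer than the calculated value. The potential stands in for ωB97M-V/def2-TZVPD. A fit to DFT on related steps lowered the energy of the saddle point by three tenths of a kcal/mol.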